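`O=[C:7]=[CH:6]Br.C[CH:1]=[O:9]>>C[C@H:1]1[C@@H:6](Br)[C:7](=O)[O:9]1`

`O=[C:7]=[CH:6]Br.COC(=O)[CH:1]=[O:9]>>COC(=O)[C@@H:1]1[C@H:6](Br)[C:7](=O)[O:9]1`

Taken from left to right as drawn, the one reaction is a [2+2] cycloaddition of a ketene with a carbonyl compound to a beta-lactone and so is the other.

Both left-hand sides hold the same bromoketene: C6 carries the bromine and one hydrogen and is double-bonded to C7, and C7 is double-bonded to the ketene oxygen. Beside it stands an aldehyde whose carbon C1 is double-bonded to O9 and carries one hydrogen. In the methyl member the aldehyde is acetaldehyde; in the methoxycarbonyl member it is methyl glyoxylate. Each right-hand side is one molecule with a four-membered ring. That ring consists of C1, C6, C7 and O9. Two bonds are new on the right-hand side, C6-C1 and C7-O9, and they are the same two in both reactions. C6-C7 drops to a single bond, and C1-O9 drops to a single bond. The one group that is changed stands on C1, an atom whose bonds change, on the left-hand side and on the right-hand side alike. In the methyl member it is a methyl group. In the methoxycarbonyl member it is a methoxycarbonyl group, joined to C1 through its carbonyl carbon, and its remaining atoms are reached through that carbon.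

Either member's reaction energy is a difference between the separate, relaxed molecules of the two sides: right-hand side less left-hand side; structures are not part of the comparison: reactants and products are those of B3LYP-D3(BJ)/def2-SVP, and so are the harmonic frequencies; lower means more negative or less positive, and a lower member is named only where the two differ by more than 1.0 kcal/mol; only the kind of energy changes; level and medium stay B3LYP-D3(BJ)/def2-SVP and the gas phase; the zero-point-corrected energy of a molecule is its electronic energy together with what its harmonic vibrations hold at absolute zero. In electronic energy the reaction energy of the methyl member is -36.1 kcal/mol and that of the methoxycarbonyl member -38.3 kcal/mol: a difference of 2.2 kcal/mol, and the methoxycarbonyl member lies lower. In the zero-point-corrected energy the methyl member shows a reaction energy of -30.9 kcal/mol, the methoxycarbonyl member one of -33.9 kcal/mol: the methoxycarbonyl member is lower in reaction energy by 3.0 kcal/mol. The methoxycarbonyl member's reaction energy less the methyl member's equals the energy of an exchange on paper, in which the methoxycarbonyl member's reaction runs forwards and the methyl member's backwards. As the kind of energy changes, the methyl member's reaction energy shifts by +5.2 kcal/mol, the methoxycarbonyl member's by +4.4 kcal/mol: the difference goes from -2.2 kcal/mol to -3.0 kcal/mol, a change of 0.8 kcal/mol. In this class, where 461 pairs of 357 reactions are counted, one reaction energy shifts by 4.8 kcal/mol and a pair's difference by 0.2 kcal/mol (median sizes); in eight pairs out of ten the difference changes by 0.4 kcal/mol at most; 393 pairs can be ranked in electronic energy, and in the zero-point-corrected energy the ranking is unchanged in 388, reversed in none and lost, as too close, in 5; this pair is part of that count. If a further pair from the class is to be judged, take the difference as it stands in electronic energy and use that value in the zero-point-corrected energy: eight pairs out of ten stay within 0.4 kcal/mol; the ranking is kept in 388 of 393 ranked pairs; the 0.2 kcal/mol of a difference compares with 4.8 kcal/mol for a reaction energy on its own: at least double; the 0.4 kcal/mol reflects how the differences scatter, not how accurate the harmonic treatment is. The rule, applied to this pair, misses by 0.8 kcal/mol, outside the 0.4 kcal/mol allowed; in electronic energy as in the zero-point-corrected energy, the lower reaction energy belongs to the methoxycarbonyl member.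

How often such an estimate holds was counted on some computed cases of the class; for further cases it may hold less often.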